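Look at `C[c:3]1o[n:9][c:2](N)[cH:8]1` and ask yourself what strikes you at once; the forecaster thought first of what the five-membered ring would have to give up. You can read the change off the drawing. C3 carries the methyl group, C2 carries the amino group, and the ring oxygen stands between C3 and N9. In `C[C:3]12O[N:9]1[C:2](N)=[CH:8]2` a new bond C3-N9 forms across the ring, and nothing breaks. What does that leave you with? A three-membered ring of C3, the oxygen and N9, joined along C3-N9 to a four-membered ring of C3, N9, C2 and C8.

Now follow the forecast. The forecaster reasoned that the special stability of the planar heterocycle would be destroyed. It reasoned that two small rings with badly bent angles at C3 and N9 would be paid for as well. The oxygen-nitrogen bond was thought to be the weakest link of the ring, and the forecaster pictured it forced into the three-membered ring. The methyl and amino groups were expected to change the cost only slightly in either direction. From all this the forecaster concluded that the barrier should lie beyond thermal reach. What about the look of the saddle point? The forecaster judged the product to be much less stable than the reactant, so it expected a late transition state. It expected C3 and N9 to have closed in to near bonding distance by then.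

Turn to the calculation, and begin with geometry. The optimised saddle point has C3-N9 at 1.86 Å at the transition state, against C3-N9 at 1.45 Å at the product end of the path. On that distance, the blind forecast of 1.80 Å for C3-N9 at the transition state came out 0.06 Å too short, which counts as a hit.

How far has the bonding come? A word on definitions: bond orders are Wiberg bond orders in the IAO basis and charges are IAO charges, at B3LYP-D3(BJ)/def2-SVP. The new contact shows a bond order of 0.42 for C3-N9 at the transition state, and C3-N9 stands at 37% of its change in bond order. Around the four-membered ring you find a bond order of 1.07 for C3-C8, a bond order of 1.46 for C2-C8 and a bond order of 1.09 for C2-N9. The charges belong beside these. The carbon end goes from C3 with a charge of 0.22 e at the reactant end of the path to C3 with a charge of 0.44 e at the transition state. The nitrogen end goes from N9 with a charge of -0.21 e at the reactant end of the path to N9 with a charge of -0.34 e at the transition state. As to the course of the change, the path runs in one stage. Where on that path does the saddle point stand? The blind forecast that the transition state would be late does not hold: this is an early transition state.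

Last come the energies, and for them you need the convention: the level is ωB97M-V/def2-TZVP//B3LYP-D3(BJ)/def2-SVP in the gas phase and the energies are given in electronic energy, unless something else is named; a barrier is counted from the minimum at the reactant end of the path. The bicyclic product comes with a reaction energy of 65.7 kcal/mol in electronic energy between the minima at the two ends of the path at ωB97M-V/def2-TZVP//B3LYP-D3(BJ)/def2-SVP in the gas phase. How high is the climb? For the saddle point the computed result is a barrier of 86.7 kcal/mol in electronic energy above the minimum at the reactant end of the path at ωB97M-V/def2-TZVP//B3LYP-D3(BJ)/def2-SVP in the gas phase. The blind forecast of 72.0 kcal/mol for the barrier in electronic energy above the minimum at the reactant end of the path at ωB97M-V/def2-TZVP//B3LYP-D3(BJ)/def2-SVP in the gas phase came out 14.7 kcal/mol too low.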